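Which bonds have to be made and broken in `C[C:4]1=[C:8](Br)[C@H:7]2[C:3](=O)[O:6][C@@H:10]1[CH:5]=[CH:9]2>>O=[C:3]=[O:6].C[c:4]1[cH:10][cH:5][cH:9][cH:7][c:8]1Br`? The step drawn here, read from left to right, is a retro-Diels-Alder loss of carbon dioxide from the bicyclic adduct of a 2-pyrone and an alkyne. C7-C3 and C10-O6 break, and no two atoms that stand unbonded on the left are joined on the right.

What is the molecule on the left? It is a bicycle with the bridgehead carbons C7 and C10, each bearing one hydrogen. Three bridges join them: C8 and C4, linked by a double bond; C9 and C5, linked by a double bond; and C3 and O6, an ester link in which C3 carries a carbonyl oxygen. C8 is bonded to C7 and bears the bromine. C4 is bonded to C10 and bears the methyl group.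

What stands on the right? There are two molecules. One is carbon dioxide, in which C3 holds O6 and the carbonyl oxygen, and C3-O6 rises to a double bond. The other is bromotoluene, whose benzene ring runs through C4, C10, C5, C9, C7 and C8.

How do the ring bonds differ between the two sides? C7-C9, C7-C8, C5-C10 and C10-C4, drawn single on the left, gain double-bond character. C8-C4 and C9-C5, drawn double on the left, are bonds of the benzene ring on the right.

The comparison is of electronic energies in the gas phase; the geometries come from B3LYP-D3(BJ)/def2-SVP and stay the same at both levels; a reaction energy is the difference between the separate, relaxed molecules of the two sides. This step's reaction energy is -47.4 kcal/mol at B3LYP-D3(BJ)/def2-SVP and -43.9 kcal/mol at ωB97M-V/def2-TZVP; the shift is +3.5 kcal/mol. In this class, with 367 steps counted, the median shift is +3.6 kcal/mol, with eight of ten between +3.0 kcal/mol and +4.4 kcal/mol; this step, one of those counted, lies inside that span. For a further step in this class, its reaction energy at B3LYP-D3(BJ)/def2-SVP plus 3.6 kcal/mol stands for the one at ωB97M-V/def2-TZVP, with a margin of 0.8 kcal/mol, that span's farthest reach from its median; that margin is on the change of level alone. Worked on this step, -47.4 kcal/mol plus 3.6 kcal/mol makes -43.8 kcal/mol, against -43.9 kcal/mol at ωB97M-V/def2-TZVP; the difference, 0.1 kcal/mol, is inside the margin.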